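The reactant `C=[C:9](/[N:1]=[CH:7]/N(C)C)[O:4]C` carries its reacting atoms in a short chain. C9 is a vinylic carbon: it is doubly bonded to a terminal methylene group, singly bonded to the methoxy oxygen O4 and singly bonded to N1. N1 is doubly bonded to C7, and C7 bears one hydrogen and a dimethylamino group. In the product `C=[C:9]=[N:1][CH:7](N(C)C)[O:4]C` the methoxy group sits on C7, which has four single bonds, and C9 is the middle atom of a cumulated unit between the methylene group and N1. Two bonds are exchanged between the two drawings: C7-O4 forms and C9-O4 breaks. Beside them, C7-N1 drops to a single bond and C9-N1 rises to a double bond. The atoms C9, N1, C7 and O4 make up a ring of four atoms at the saddle point, so the step is a shift of the methoxy group from one neighbour of N1 to the other.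

From the structures one would expect a costly four-centre migration. The forecaster reasoned that the dimethylamino group on C7 should stabilise positive character developing there, and that this should bring the barrier down. It reasoned that the migrating oxygen would act like a methoxide bridging two electrophilic carbons. The forecaster thought that the cumulated product should lie above the reactant, so that the saddle point should look like the product. The forecaster concluded that the old bond should be stretched beyond a normal single bond, while the new bond should be closer to its final length. It also expected the breaking bond to be the further advanced of the two in bond order.

The geometry comes next. The calculation gives C7-O4 at 1.95 Å and C9-O4 at 2.00 Å at the transition state. For the forming bond, the forecast of 1.95 Å for C7-O4 is exactly the calculated value and counts as a hit. For the breaking bond, the forecast of 2.05 Å for C9-O4 is 0.05 Å longer than the calculated value and counts as a hit.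

How far has each bond come? A word on the measures is needed: the bond orders are of Wiberg's kind, in the IAO basis and the charges are IAO charges, at B3LYP-D3(BJ)/def2-SVP on the data set's geometries. The oxygen is tied to both carbons, with a C7-O4 bond order of 0.40 at the transition state and a C9-O4 bond order of 0.35. In terms of change, C7-O4 has made 43% of its change in bond order, and C9-O4 has made 65% of its change in bond order. On the two changing bonds: the blind forecast that C9-O4 would be further along than C7-O4 at the transition state holds: C9-O4 is further along than C7-O4 at the transition state. The frame of the ring has shifted as well, with a C7-N1 bond order of 1.13 at the transition state and a C9-N1 bond order of 1.64. The calculation gives a synchronicity of 0.80 at the transition state. On the position of the saddle point: on average the two forming and breaking bonds stand at 54% of their change in bond order at the transition state, and the transition state is central. How is the charge spread over the bridge? The calculation puts a charge of -0.51 e on O4 at the transition state, with a charge of 0.23 e on C7 and a charge of 0.30 e on C9.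

Only the energies remain, and their convention is this: the level is B3LYP-D3/TZVP in the gas phase and the energies are given in electronic energy, unless something else is named; a barrier is counted from the reactant as the data set optimised it on its own. The energies are the RGD1 data set's own, at B3LYP-D3/TZVP; the set assigned the saddle point to this reaction with a trained classifier and reports no path followed from it at a DFT level; bond orders and charges are ours, at B3LYP-D3(BJ)/def2-SVP on the data set's geometries. For the methoxy shift the calculation gives a 58.1 kcal/mol barrier in electronic energy at B3LYP-D3/TZVP in the gas phase (above the reactant as the data set optimised it on its own). On the height of the barrier: the blind forecast of 36.0 kcal/mol for the barrier in electronic energy at B3LYP-D3/TZVP in the gas phase (above the reactant as the data set optimised it on its own) lies 22.1 kcal/mol under the calculated value. The comparison of the two sides gives a reaction energy of 21.1 kcal/mol in electronic energy at B3LYP-D3/TZVP in the gas phase (between the molecules of the two sides, each as the data set optimised it on its own). For the way back the calculation gives a 37.1 kcal/mol reverse barrier in electronic energy at B3LYP-D3/TZVP in the gas phase (above the product as the data set optimised it on its own).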